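The forecaster could see the two drawn reactants, the drawn product and the list of bonds that change; it could see no geometry, no energy and no bond order. The reaction is `[CH:5]#[N+:7][CH2-:1].C[C:2](C1CC1)=[CH2:4]>>C[C@@:2]1(C2CC2)[CH2:1][N:7]=[CH:5][CH2:4]1`. As for the names used below, partner A is `[CH:5]#[N+:7][CH2-:1]`, which bears C1, C5 and N7, and partner B is `[CH2:4]=[C:2](C)C1CC1`, which bears C2 and C4. In partner A the atoms C1, N7 and C5 stand in a row, with a formal negative charge on the methylene carbon C1 and a formal positive charge on N7. In partner B the carbon C2 carries a methyl group and a cyclopropyl ring, while C4 is an unsubstituted methylene end. In the product, `C[C@:2]1(C2CC2)[CH2:4][CH:5]=[N:7][CH2:1]1`, a five-membered ring has closed. C5-C4 forms, C1-C2 forms, C4-C2 drops to a single bond, and C5-N7 drops from a triple to a double bond.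

From these structures the forecaster reasoned that partner A would be a very reactive species toward a double bond. It thought that the alkyl groups on the alkene would push the barrier up somewhat, and it expected the energy released on ring closure to keep the barrier from growing. For the geometry the forecaster argued that C5 should reach the unsubstituted C4 easily. It reasoned that C1 would have to approach a carbon bearing two substituents, and that partner A would have to bend on the way. The forecaster concluded that C5-C4 should be the shorter contact and that C1-C2 should remain long. The forecaster inferred that a saddle point reached at so small a cost should still look like the separate reactants.

The optimised saddle point carries a single imaginary frequency of 421i cm-1, and the path has a single stage. The contact at the unsubstituted end is found as C5-C4 at 2.39 Å at the transition state. On this distance, the forecast of 2.20 Å for C5-C4 is 0.19 Å shorter than the calculated value. At the substituted end the structure has C1-C2 at 2.47 Å. The forecast of 2.75 Å for C1-C2 is 0.28 Å longer than the calculated value. At the ring itself the calculation places C5-C4 at 1.51 Å at the product end of the path and C1-C2 at 1.56 Å.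

The next question is how far the bonding has come at these distances. For what follows, by bond order is meant the Wiberg bond order in the IAO basis, by charge the IAO charge, at B3LYP-D3(BJ)/def2-SVP. The two contacts appear as C5-C4 with a bond order of 0.27 at the transition state and C1-C2 with a bond order of 0.24. Within partner B the saddle point has C4-C2 with a bond order of 1.63, and within partner A it has N7-C1 with a bond order of 1.44. On average the two forming bonds stand at 25% of their change in bond order. Concerning the place of the saddle point on the path, the blind forecast that the transition state would be early holds: the saddle point is early.

What remains is the height of that point. By convention, energies are given in electronic energy at ωB97M-V/def2-TZVP//B3LYP-D3(BJ)/def2-SVP in the gas phase, unless something else is named, and a barrier is counted from the separated molecules. The ring closure is computed with a reaction energy of -74.5 kcal/mol in electronic energy between the separate, relaxed molecules of the two sides at ωB97M-V/def2-TZVP//B3LYP-D3(BJ)/def2-SVP in the gas phase. A split of the barrier into the contributions of the partners is available at the level of the geometry: the 12.2 kcal/mol of electronic energy to distort partner A, the 6.0 kcal/mol of electronic energy to distort partner B and the electronic interaction energy of -10.6 kcal/mol between them add up to the barrier of 7.6 kcal/mol in electronic energy above the separated molecules at B3LYP-D3(BJ)/def2-SVP in the gas phase. The continuum models move this value as well: going from the gas phase to the SMD (solvation model based on density) continuum model of toluene at B3LYP-D3(BJ)/def2-SVP, in electronic energy, raises the barrier, counted from the separated molecules, by 1.1 kcal/mol, and going from the gas phase to the SMD (solvation model based on density) continuum model of acetonitrile at B3LYP-D3(BJ)/def2-SVP, in electronic energy, raises the barrier, counted from the separated molecules, by 2.1 kcal/mol. For the approach of the two molecules the calculation arrives at a barrier in electronic energy above the separated molecules at ωB97M-V/def2-TZVP//B3LYP-D3(BJ)/def2-SVP in the gas phase that comes to 10.5 kcal/mol. Against that figure, the blind forecast of 9.0 kcal/mol for the barrier in electronic energy above the separated molecules at ωB97M-V/def2-TZVP//B3LYP-D3(BJ)/def2-SVP in the gas phase lies 1.5 kcal/mol under the calculated value and counts as a hit.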